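How far along its path does the saddle point of this step lie, and does the step go with its class?

Let us begin with the ring of atoms in which the bonds change, and with the reaction as drawn: `[CH2:6]=[S+:4][O-:1].Fc1cc(F)cc([C:2]#[CH:3])c1>>Fc1cc(F)cc([C:2]2=[CH:3][O:1][S:4][CH2:6]2)c1`. At the saddle point the reacting atoms form a ring of five atoms: O1, S4 and C6 come from the one molecule, C2 and C3 from the other. The step drawn here, read from left to right, is a 1,3-dipolar cycloaddition of a sulfine (a thiocarbonyl oxide) to an alkyne.

Now take the two molecules in turn. The sulfine, `[CH2:6]=[S+:4][O-:1]`, is a chain of three heavy atoms. C6 is a methylene end, with two hydrogens, and it is joined by a double bond to S4. S4 carries a positive formal charge and is joined by a single bond to O1, which carries a negative formal charge. Neither S4 nor O1 bears any further group.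

The alkyne, `Fc1cc(F)cc([C:2]#[CH:3])c1`, has its triple bond between C2 and C3. C3 is the terminal carbon and bears one hydrogen. C2 bears a benzene ring, and that ring has two fluorine atoms, each meta to the carbon that holds the alkyne. The fluorine atoms therefore stand on the ring, away from the reacting atoms themselves.

Next, match the ends of the two molecules. The methylene carbon C6 meets the aryl-bearing carbon C2, and C6-C2 forms. The oxygen O1 meets the terminal carbon C3, and O1-C3 forms. Those are the two new bonds, and both belong to the same step. In the sulfine, C6-S4 drops to a single bond. In the alkyne, C2-C3 drops to a double bond. S4-O1 is drawn as a single bond on both sides of the arrow, and the formal charges on S4 and O1 are gone from the drawn product.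

The product is `Fc1cc(F)cc([C:2]2=[CH:3][O:1][S:4][CH2:6]2)c1`. Its ring runs from C2 to C3, on to O1, S4 and C6, and back to C2. The sulfur now sits between O1 and the methylene carbon C6. C3 keeps its hydrogen, C6 keeps its two hydrogens, and C2 keeps the difluorinated benzene ring.

Energies are electronic, at B3LYP-D3(BJ)/def2-SVP in the gas phase, counted from the complex of the two partners; how far a bond has come means the share made of its change in Wiberg bond order between the path's two ends. The barrier comes to 20.2 kcal/mol, the reaction energy to -59.1 kcal/mol. The saddle point has C6-C2 at 2.30 Å (bond order 0.30) and O1-C3 at 2.03 Å (bond order 0.36). On the mean the two forming bonds have come 30% of their way at the saddle point; the 405 steps of its class computed alike show a median of 30%, eight of ten between 28% and 31%: this step lies at that median. Halved at the median of their reaction energies, -57.5 kcal/mol, these steps show a median of 29% at the saddle points of the more downhill half and of 30% in the other half: within a point of each other: in this class the two halves do not part; this step is of the more downhill half. Three classes, computed alike and ordered by their median reaction energies, each with that median and, behind it, the median of how far the bonds have come at its saddle points: this step's class, 405 steps: -57.5 kcal/mol, 30%; a [2+2] cycloaddition of two ketenes to a 4-alkylidene beta-lactone (the diketene type), 251 steps: -30.8 kcal/mol, 33%; a [1,7]-sigmatropic hydrogen shift, 67 steps: -3.7 kcal/mol, 49%. On a next step of this step's class allow for 2 points to either side of the class's median: eight of ten or more of its steps lie within that. The def2-SVP basis is too small for the bonds of oxidised sulfur. On the same geometries the more reliable ωB97M-V/def2-TZVP gives this step a barrier of 27.3 kcal/mol and a reaction energy of -48.1 kcal/mol. At ωB97M-V/def2-TZVP the median reaction energy for this step's class would be about -50 kcal/mol in place of -57.5 kcal/mol.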